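Take the reaction as drawn, and start with the groups on its reacting atoms: `C[C@@:6]1(C(F)(F)F)[CH2:1][O:3][C:2]1=O>>C[C:6](C(F)(F)F)=[CH2:1].O=[C:2]=[O:3]`. The step drawn here, read from left to right, is a loss of carbon dioxide from a beta-lactone ([2+2] cycloreversion to an alkene).

What do you see at C6? It is a quaternary carbon with four different neighbours: a methyl group, a trifluoromethyl group, the methylene carbon C1 and the carbonyl carbon C2. It bears no hydrogen, and the drawing gives it a defined configuration. Next to it, C1 carries two hydrogens and is joined to C6 and to the ring oxygen O3. And C2? It is bonded to C6 and O3 and carries the carbonyl oxygen. That oxygen has no label: its bond to C2 is a double bond on both sides of the arrow. O3 bears nothing beyond its two ring bonds, and with C2 and the carbonyl oxygen it makes up the ester group of the lactone.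

How big is the ring? Follow it from C6 through C1, O3 and C2 and back to C6, and you count four atoms. The methyl and trifluoromethyl groups are substituents on that ring at C6.

Which bonds change? Two ring bonds break: C6-C2, the carbon-carbon bond to the carbonyl carbon, and C1-O3, the carbon-oxygen bond from the methylene carbon to the ring oxygen. The two remaining ring bonds stay in place and change their order: C6-C1 rises to a double bond, and O3-C2 rises to a double bond. No other molecule takes part: you have one reactant and two products.

What is new on the right? The alkene `[CH2:1]=[C:6](C)C(F)(F)F` has its double bond between C1, now a methylene end, and C6, which bears the methyl and trifluoromethyl groups and is no longer a stereocentre. The carbon dioxide `O=[C:2]=[O:3]` has C2 with a double bond to each of its two oxygens.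

In this class one molecule passes through the saddle point; level, geometries and harmonic frequencies: B3LYP-D3(BJ)/def2-SVP; an ideal gas, 298.15 K, 1 atm; barriers count from the reactant at its lowest located minimum. A Gibbs free energy of activation adds to the electronic barrier the changes in zero-point energy, thermal enthalpy and, times minus the temperature, entropy. In electronic energy 40.2 kcal/mol, in free energy 36.8 kcal/mol: this reaction's correction comes to -3.4 kcal/mol. By itself the entropy term is -0.9 kcal/mol: on one molecule's way to the saddle point, translation and nearly all rotation stay as they were. Four in five of 170 counted reactions of the class show a correction from -3.4 kcal/mol to -2.3 kcal/mol, median -2.9 kcal/mol; here it lies at the lower end of that range. Among these reactions a correction of -2.9 kcal/mol brought the electronic barrier to the one in free energy, within a margin of 0.6 kcal/mol, in at least four cases in five. Here: 37.3 kcal/mol with the median correction, 36.8 kcal/mol by the calculation: 0.5 kcal/mol apart, inside the margin.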